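`N#CC[C:5](CC#N)=[S+:9][O-:2].FC(F)(F)OC[C:8]#[CH:1]>>N#CC[C:5]1(CC#N)[S:9][O:2][CH:1]=[C:8]1COC(F)(F)F`

`N#CC[C:5](CC#N)=[S+:9][O-:2].FC(F)(F)C[C:8]#[CH:1]>>N#CC[C:5]1(CC#N)[S:9][O:2][CH:1]=[C:8]1CC(F)(F)F`

The two reactions drawn here belong to one class: read from left to right, each is a 1,3-dipolar cycloaddition of a sulfine (a thiocarbonyl oxide) to an alkyne.

The single change between the two structures lies on the alkyne: the trifluoromethoxy member carries a trifluoromethoxy group where the trifluoromethyl member carries a trifluoromethyl group. In each member that group is attached to a methylene carbon, and this methylene carbon is bonded to C8. The changed group therefore stands on no atom that gains or loses a bond, but on a neighbour of such an atom. The alkyne is terminal in both members: C1 bears a hydrogen and is triple-bonded to C8. Its partner is the same sulfine in both, in which C5 bears two cyanomethyl groups and is double-bonded to S9. S9 carries a formal positive charge and is bonded to O2, which carries a formal negative charge. In both reactions two bonds form, C5-C8 and O2-C1. C5-S9 drops to a single bond, and C8-C1 is a double bond in the product. The formal charges on S9 and O2 are gone in the product. Each product is a five-membered ring of C5, S9, O2, C1 and C8, with the two cyanomethyl groups on C5, the hydrogen on C1, and on C8 the methylene carbon with the group of its member.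

A gap is called only where it is larger than 1.0 kcal/mol; the energies in both media rest on the geometries optimised in the gas phase; both members' barriers are counted from the separated molecules; every barrier below is an electronic energy at B3LYP-D3(BJ)/def2-SVP.

The trifluoromethoxy member's barrier stands at 9.4 kcal/mol and the trifluoromethyl member's at 12.4 kcal/mol in the gas phase: the two lie 3.0 kcal/mol apart, and the trifluoromethoxy member has the lower barrier.

The barriers in a conductor-like polarizable continuum model of acetonitrile are 14.5 kcal/mol for the trifluoromethoxy member and 15.9 kcal/mol for the trifluoromethyl member; the gap is 1.4 kcal/mol, and the lower barrier is the trifluoromethoxy member's.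

The barriers move by +5.1 kcal/mol for the trifluoromethoxy member and by +3.5 kcal/mol for the trifluoromethyl member between the gas phase and the conductor-like model of acetonitrile: the gap (the trifluoromethyl member's barrier less the trifluoromethoxy member's) goes from +3.0 kcal/mol to +1.4 kcal/mol and so moves by 1.6 kcal/mol.

Across 562 counted pairs of 457 reactions in this class, by size, the median move is 3.0 kcal/mol for a barrier and 0.4 kcal/mol for a gap, and eight gaps of ten move by 1.0 kcal/mol or less; among the 276 pairs with a called gap in the gas phase the order is the same in the conductor-like model of acetonitrile for 221, the other way round for 1 and too close to call for 54; this pair is among those counted.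

As for a further pair of this class, the gap in the conductor-like model of acetonitrile is estimated as the gap in the gas phase, plus or minus 1.0 kcal/mol in eight cases of ten; a barrier by itself moves by 3.0 kcal/mol in the median, at least twice as far as a gap (0.4 kcal/mol); these numbers are on the change of medium alone, not on how true the continuum model is.

The gap of this pair moves by 1.6 kcal/mol, which lies beyond the 1.0 kcal/mol of eight in ten; and the order stands: the lower barrier is the trifluoromethoxy member's in the gas phase and in the conductor-like model of acetonitrile.

How often such an estimate holds was counted on some computed cases of the class; for further cases it may hold less often.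

A basis as small as def2-SVP describes oxidised sulfur poorly. Outside that comparison, on the same geometries, the more reliable ωB97M-V/def2-TZVP gives gas-phase barriers of 21.3 kcal/mol for the trifluoromethoxy member and 23.0 kcal/mol for the trifluoromethyl member. In acetonitrile, by the same solvent shifts as above, they become 26.4 kcal/mol for the trifluoromethoxy member and 26.5 kcal/mol for the trifluoromethyl member, so there the two barriers are too close to rank.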